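`CO[C@]1(C)C[C@H:3]2[CH:1]=[CH:6][C@@H:9]1[N:2]=[N:7]2`

Two bonds are at stake, C3-N7 and N2-C9, in the reaction as drawn: `CO[C@]1(C)C[C@H:3]2[CH:1]=[CH:6][C@@H:9]1[N:2]=[N:7]2>>CO[C@]1(C)C[CH:3]=[CH:1][CH:6]=[CH:9]1.[N:7]#[N:2]`. As drawn, from left to right, this step is a retro-Diels-Alder loss of dinitrogen from the bicyclic adduct of an azine and an alkene. The reactant is a bridged bicycle with C3 and C9 as its bridgeheads. Three bridges run between them: C1 and C6, joined by a double bond; N2 and N7, also joined by a double bond; and a pair of carbons, a methylene group and a ring carbon that bears a methoxy group and a methyl group. C3 carries one hydrogen and is bonded to the methylene group. C9 carries one hydrogen and is bonded to the carbon with the methoxy and methyl groups. C1 and C6 carry one hydrogen each. On the product side, C3-N7 and N2-C9 are gone, and no new bond joins atoms that were apart in the reactant. One product is dinitrogen, where N7-N2 rises to a triple bond. The other is a six-membered carbon ring, a cyclohexadiene. In that ring C3-C1 rises to a double bond, C9-C6 rises to a double bond, and C6-C1 drops to a single bond. The energies are electronic, in the gas phase; the geometries come from B3LYP-D3(BJ)/def2-SVP and stay the same at both levels; each reaction energy is taken between the separate, relaxed molecules of the two sides. For this step the calculation gives a reaction energy of -41.2 kcal/mol at M06-2X/def2-TZVP and of -39.5 kcal/mol at ωB97M-V/def2-TZVP; the shift is +1.7 kcal/mol. Among the 538 steps counted for this class, the median shift is +2.1 kcal/mol, with eight of ten between +1.8 kcal/mol and +2.5 kcal/mol; among those counted, this step lies under that span. As to a further step of the class, the estimate of the reaction energy at ωB97M-V/def2-TZVP is the value at M06-2X/def2-TZVP plus 2.1 kcal/mol, give or take 0.4 kcal/mol, that span's farthest reach from its median; the margin tells how well the one level can stand in for the other in this class, not how accurate either is. This step by the rule: -41.2 kcal/mol plus 2.1 kcal/mol comes to -39.1 kcal/mol, where ωB97M-V/def2-TZVP gives -39.5 kcal/mol; the difference, 0.4 kcal/mol, is inside the margin; since the margin is the span's longer side, a step beyond the end nearer the median can still lie inside it.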